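On seeing `C/[CH:7]=[C:8](/C)N.C[CH2:5][C:3](=O)O>>C[CH:7]([C:3](=O)O)[C:8](C)(N)[CH2:5]C`, the forecaster pictured a four-centre group transfer in which C5 would migrate from C3 to C8. As drawn, C3 is the carboxyl carbon and carries C5, the methylene carbon of an ethyl group. C7 and C8 share a carbon-carbon double bond; C8 carries a methyl group and an amino group, and C7 carries a methyl group. Two bonds form, C5-C8 and C3-C7, while C5-C3 breaks and C8-C7 drops to a single bond. The reacting atoms C3, C5, C8 and C7 make up a ring of four atoms.

The forecaster reasoned that an alkyl group would be a very poor migrating group in this arrangement. It argued that the ethyl carbon could not keep good overlap with C3 and C8 at once. The forecaster thought that this would carry a large electronic cost. It reasoned that the amino group on C8 and the methyl group on C7 should help C3-C7 start forming. Against this, the carboxyl carbon should be only modestly electrophilic, since its hydroxyl oxygen would donate into the carbonyl. The forecaster concluded that the migrating carbon would get no electronic relief and that the step would have no strong driving force. From these costs it guessed a value for the barrier. The forecaster pictured a central transition state. It reasoned that C5 would stand nearly equidistant from C3 and C8, with C5-C3 slightly shorter than C5-C8.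

Partner A is `C[CH2:5][C:3](=O)O`, which bears C3 and C5, and partner B is `C/[CH:7]=[C:8](/C)N`, which bears C7 and C8. For the energies, unless something else is named, an energy here is an electronic energy at ωB97M-V/def2-TZVP on geometries from B3LYP-D3(BJ)/def2-SVP in the gas phase, and a barrier is counted from the complex of the two partners. Bending each molecule out of its own shape has a price: the electronic distortion energy of partner A at B3LYP-D3(BJ)/def2-SVP in the gas phase, 77.2 kcal/mol, is larger than that of partner B, 25.6 kcal/mol. Against this stands an electronic interaction energy of -45.7 kcal/mol between the two distorted partners at the transition state at B3LYP-D3(BJ)/def2-SVP in the gas phase. The 77.2 kcal/mol of electronic energy to distort partner A, the 25.6 kcal/mol of electronic energy to distort partner B and the electronic interaction energy of -45.7 kcal/mol between them add up to the barrier of 57.1 kcal/mol in electronic energy above the separated molecules at B3LYP-D3(BJ)/def2-SVP in the gas phase. The reference figure for the step is a barrier of 65.4 kcal/mol in electronic energy above the complex of the two partners at ωB97M-V/def2-TZVP//B3LYP-D3(BJ)/def2-SVP in the gas phase. The blind forecast of 68.0 kcal/mol for the barrier in electronic energy above the complex of the two partners at ωB97M-V/def2-TZVP//B3LYP-D3(BJ)/def2-SVP in the gas phase was 2.6 kcal/mol too high. The energy of the whole step comes to a reaction energy of -11.3 kcal/mol in electronic energy between the minima at the two ends of the path at ωB97M-V/def2-TZVP//B3LYP-D3(BJ)/def2-SVP in the gas phase.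

The geometry can now be taken contact by contact. Between C5 and C8 the calculation has C5-C8 at 1.55 Å at the product end of the path and C5-C8 at 2.47 Å at the transition state. The forecast of 2.20 Å for C5-C8 was 0.27 Å too short. Between C5 and C3 the path gives C5-C3 at 1.51 Å at the reactant end of the path and C5-C3 at 1.96 Å at the transition state. The forecast of 2.15 Å for C5-C3 was 0.19 Å too long. The contact between C3 and C7 comes out with C3-C7 at 1.52 Å at the product end of the path and C3-C7 at 1.56 Å at the transition state. C5-C3 at the transition state, 1.96 Å, is longer than C3-C7, 1.56 Å.

The motion over the barrier has a single imaginary frequency of 657i cm-1. Of the stretching of the three forming and breaking bonds in the imaginary mode, C5-C3 makes up 80%. Along the path the bonds change in one stage.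

Electron counts give the remaining view of the structure. The bond orders are of Wiberg's kind, in the IAO basis and the charges are IAO charges, at B3LYP-D3(BJ)/def2-SVP. Between the partners, partner A has taken up 0.59 e of charge at the transition state, and partner B has given up 0.59 e of charge at the transition state. On the two bonds that form, the bond order of C5-C8 at the transition state, 0.17, is smaller than that of C3-C7, 0.86. Beside these stand a C5-C3 bond order of 0.54 at the transition state and a C8-C7 bond order of 1.01. Bond by bond, the progress reads as follows in the molecule: C5-C8 stands at 18% of its change in bond order, C3-C7 stands at 90% of its change in bond order, and C5-C3 stands at 45% of its change in bond order. On average the three forming and breaking bonds stand at 51% of their change in bond order. The blind forecast that the transition state would be central holds: this is a central transition state.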